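Six atoms carry the whole change in `CO/[CH:2]=[CH:1]/[CH2:9][O:7][C:4](C)=[CH2:8]`: C8, C4, O7, C9, C1 and C2, linked in that sequence as an open chain in the reactant. The methoxy group stands on C2, and a methyl group on C4. To reach `CO[C@@H:2]([CH2:8][C:4](C)=[O:7])[CH:1]=[CH2:9]`, the two ends of the chain must meet. C8-C2 forms, and this closes the six reacting atoms into a ring at the transition state, which the optimised structure shows as a boat. Across that ring O7-C9 breaks. The four remaining bonds of the ring exchange their character as drawn: C4-O7 rises to a double bond, C9-C1 rises to a double bond, C8-C4 drops to a single bond, and C1-C2 drops to a single bond. The result is a methyl ketone with a vinyl group on the carbon that bears the methoxy group.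

The structures leave open how high the saddle point lies, and a second matter besides: from which minimum is the climb counted, and what does each level of theory make of the same geometries?

A convention is needed at this point: what follows is electronic energy at ωB97M-V/def2-TZVP on geometries from B3LYP-D3(BJ)/def2-SVP in the gas phase wherever nothing else is named, with each barrier counted from the reactant at its lowest located minimum. On that footing the calculation yields a barrier in electronic energy above the reactant at its lowest located minimum at ωB97M-V/def2-TZVP//B3LYP-D3(BJ)/def2-SVP in the gas phase that comes to 35.2 kcal/mol.

The lowest minimum of the reactant is one starting point. The minimum in which the path from the saddle point ends on the reactant side is another, and from there the same saddle point has a barrier in electronic energy above the minimum at the reactant end of the path at ωB97M-V/def2-TZVP//B3LYP-D3(BJ)/def2-SVP in the gas phase that comes to 34.1 kcal/mol.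

What remains is the level of theory, with nothing reoptimised: keeping the structures of the saddle point and of the minima on both sides as B3LYP-D3(BJ)/def2-SVP gave them, the barrier in electronic energy above the reactant at its lowest located minimum in the gas phase is 28.6 kcal/mol at B3LYP-D3(BJ)/def2-SVP, 36.6 kcal/mol at M06-2X/6-31G(d), 32.4 kcal/mol at PBE0-D3(BJ)/def2-SVP, 35.9 kcal/mol at ωB97X-D/def2-SVP and 35.2 kcal/mol at ωB97M-V/def2-TZVP. The shifts against the level of the geometry can be taken one by one. Set against B3LYP-D3(BJ)/def2-SVP, PBE0-D3(BJ)/def2-SVP//B3LYP-D3(BJ)/def2-SVP raises the barrier, counted from the reactant at its lowest located minimum, by 3.8 kcal/mol, both in electronic energy in the gas phase. Set against B3LYP-D3(BJ)/def2-SVP, ωB97X-D/def2-SVP//B3LYP-D3(BJ)/def2-SVP raises the barrier, counted from the reactant at its lowest located minimum, by 7.2 kcal/mol, both in electronic energy in the gas phase. Set against B3LYP-D3(BJ)/def2-SVP, M06-2X/6-31G(d)//B3LYP-D3(BJ)/def2-SVP raises the barrier, counted from the reactant at its lowest located minimum, by 8.0 kcal/mol, both in electronic energy in the gas phase.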